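`c1ccc(O/[CH:8]=[CH:6]/[O:3][CH2:9][C:1]#[CH:7])cc1>>c1ccc(O[C@@H:8]([CH:7]=[C:1]=[CH2:9])[CH:6]=[O:3])cc1`

`COc1ccc(/[CH:8]=[CH:6]/[O:3][CH2:9][C:1]#[CH:7])cc1>>COc1ccc([C@H:8]([CH:7]=[C:1]=[CH2:9])[CH:6]=[O:3])cc1`

Taken from left to right as drawn, the one reaction is a propargyl Claisen-type [3,3]-sigmatropic rearrangement to an allene and so is the other.

One change separates the two: the group on C8. The phenoxy member has a phenoxy group there, joined to C8 through its oxygen; the 4-methoxyphenyl member has a 4-methoxyphenyl group, joined to C8 through a ring carbon.

Left-hand side, both members: C8 is double-bonded to C6, C6 carries O3, and O3 carries the methylene carbon C9. C9 is attached to C1, the inner carbon of a terminal alkyne whose outer carbon is C7.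

Right-hand side, both members: an aldehyde, with C6 double-bonded to O3, and an allene running C7, C1, C9, with C9 as its methylene end. C8 now carries the aldehyde carbon C6, the allene carbon C7, one hydrogen and the varied group.

The bond changes are identical in the two members. C8-C7 is the new bond, and O3-C9 is lost. C6-O3 rises to a double bond, and so does C9-C1. C8-C6 drops to a single bond, and C1-C7 drops to a double bond.

On both sides of each reaction, the varied group sits directly on C8, an atom whose bonds change.

The reaction energies compared come from the single level B3LYP-D3(BJ)/def2-SVP, for the gas phase; which member has the lower, that is the more negative, reaction energy is said only for differences above 1.0 kcal/mol; right-hand side less left-hand side, taken between the reactant and the product, each at its lowest located minimum: that is either member's reaction energy; neither kind of energy has structures of its own: structures and harmonic frequencies are those of B3LYP-D3(BJ)/def2-SVP; each free energy is that of ideal gases at 1 atm and 298.15 K.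

In electronic energy the phenoxy member shows a reaction energy of -25.3 kcal/mol, the 4-methoxyphenyl member one of -20.4 kcal/mol: the phenoxy member is lower in reaction energy by 4.9 kcal/mol.

In free energy, -26.4 kcal/mol is computed as the reaction energy of the phenoxy member, -21.4 kcal/mol as that of the 4-methoxyphenyl member: a difference of 5.0 kcal/mol, and the phenoxy member lies lower.

Subtracting the phenoxy member's reaction energy from the 4-methoxyphenyl member's gives the energy of a formal exchange: the 4-methoxyphenyl member's reaction forwards, the phenoxy member's backwards.

The step from electronic energy to free energy changes the reaction energy of the phenoxy member by -1.1 kcal/mol and that of the 4-methoxyphenyl member by -1.0 kcal/mol; the difference between the two changes by 0.1 kcal/mol, from +4.9 kcal/mol to +5.0 kcal/mol.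

The count for this class covers 79 pairs built from 54 reactions: a reaction energy shifts by 1.2 kcal/mol in the median, a difference by 0.9 kcal/mol (sizes only); eight in ten differences change by 1.5 kcal/mol at most; ranking is possible in electronic energy for 69 pairs: in free energy the ranking comes out the same in 67, opposite in none, too close to call in 2; that count includes this pair.

Looking ahead to the next pair of this class, no correction is applied: the difference in electronic energy is taken over in free energy, and eight times out of ten that misses by 1.5 kcal/mol or less; the lower member stays the lower in 67 of 69 pairs that can be ranked; single reaction energies are shifted more, but less than twice as much: 1.2 kcal/mol against 0.9 kcal/mol in the median; agreement between the two settings is counted; the accuracy of the harmonic treatment is a separate matter.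

For this pair the rule is off by 0.1 kcal/mol, a miss within the 1.5 kcal/mol that covers eight pairs in ten; the phenoxy member stays the lower member, in electronic energy and in free energy.

How often such an estimate holds was counted on some computed cases of the class; for further cases it may hold less often.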